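On the board we write the step as drawn: `COC(=O)[C:8]#[N+:4][N-:1]C.C[C:5]#[C:9]C(F)F>>COC(=O)[c:8]1[n:4][n:1](C)[c:9](C(F)F)[c:5]1C`.

The forecaster reasoned from the two ends of the dipole at the outset: the ester group on C8 should pull electron density out of the dipole and make C8 the electrophilic end. It thought that the methyl group on N1 would keep that nitrogen the nucleophilic end.

The step drawn here, read from left to right, is a 1,3-dipolar cycloaddition of a nitrile imine to an alkyne. Partner A is `C[N-:1][N+:4]#[C:8]C(=O)OC`, which bears N1, N4 and C8, and partner B is `C[C:5]#[C:9]C(F)F`, which bears C5 and C9.

Let us read the drawing slowly, since everything we say next hangs on it. In the first partner, C8 and N4 are joined by a triple bond, N4 carries the positive charge and N1 the negative one. The ester group is on C8 and the methyl group is on N1. In the second partner, C5 and C9 are joined by a triple bond, with a methyl group on C5 and the difluoromethyl group on C9. Two bonds form, C8-C5 and N1-C9. Going round the ring of the product we pass C8, N4, N1, C9 and C5, and then come back to C8, a ring of five atoms.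

Now we stay with the forecaster a while. On partner B the forecaster reasoned that the difluoromethyl group on C9 should withdraw density through the sigma framework. It reasoned that C5 should then be the better partner for C8, which is probably mistaken, since that group tends to leave C5 the more electron-poor alkyne carbon and so the worse match for an electrophilic end. On the forecaster's premise, one would expect the contact between C8 and C5 to be the more advanced of the two at the saddle point. It thought that N1-C9 would stay the longer contact, because the nitrogen lone pair should be less directional in the in-plane approach. The forecaster guessed a length for each contact, with the carbon-carbon one the shorter.

Then comes the height of the climb. The forecaster judged nitrile imines to be reactive dipoles. It thought that the ester and difluoromethyl groups should bring the partners toward a matched polarity, which is probably mistaken, since both groups withdraw electrons. It also reasoned that an internal alkyne with two substituents would cost something on approach. From these the forecaster guessed a value for the barrier above the complex of the two partners.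

One question remains, the look of the transition state. The forecaster assumed that the step would be strongly exothermic. It concluded that the transition state should look more like the separated partners than like the product. It pictured long forming bonds and a dipole still close to linear at that point, and it judged the transition state to be early.

We now clear the right half of the board and take the calculation item by item. We start by fixing our terms: the level is ωB97M-V/def2-TZVP//B3LYP-D3(BJ)/def2-SVP in the gas phase, the energies are given in electronic energy and a barrier is counted from the complex of the two partners, unless something else is named.

The frontier orbitals come next. Partner A has the HOMO of partner A at -6.5 eV at B3LYP-D3(BJ)/def2-SVP and the LUMO of partner A at -1.3 eV at B3LYP-D3(BJ)/def2-SVP. Partner B has the HOMO of partner B at -7.8 eV at B3LYP-D3(BJ)/def2-SVP and the LUMO of partner B at 0.2 eV at B3LYP-D3(BJ)/def2-SVP. The gap from the HOMO of partner A to the LUMO of partner B at B3LYP-D3(BJ)/def2-SVP, 6.8 eV, is larger than the gap from the HOMO of partner B to the LUMO of partner A at B3LYP-D3(BJ)/def2-SVP, 6.5 eV.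

Next comes the medium. At B3LYP-D3(BJ)/def2-SVP, in electronic energy, a conductor-like polarizable continuum model of toluene in place of the gas phase moves the barrier, counted from the complex of the two partners, by 0.5 kcal/mol: the two values count as about the same. At B3LYP-D3(BJ)/def2-SVP, in electronic energy, a conductor-like polarizable continuum model of acetonitrile in place of the gas phase moves the barrier, counted from the complex of the two partners, by 0.9 kcal/mol: the two values count as about the same.

How high is the climb itself? With the saddle point and the minima on both sides kept as optimised at B3LYP-D3(BJ)/def2-SVP, the barrier in electronic energy above the complex of the two partners in the gas phase comes to 10.5 kcal/mol at B3LYP-D3(BJ)/def2-SVP, 11.4 kcal/mol at M06-2X/6-31G(d), 9.9 kcal/mol at PBE0-D3(BJ)/def2-SVP, 13.8 kcal/mol at ωB97X-D/def2-TZVP and 11.8 kcal/mol at ωB97M-V/def2-TZVP. The blind forecast of 13.0 kcal/mol for the barrier in electronic energy above the complex of the two partners at ωB97M-V/def2-TZVP//B3LYP-D3(BJ)/def2-SVP in the gas phase turned out 1.2 kcal/mol too high, which counts as a hit.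

From end to end, the step carries a reaction energy of -108.3 kcal/mol at ωB97M-V/def2-TZVP//B3LYP-D3(BJ)/def2-SVP in the gas phase, in electronic energy, between the minima at the two ends of the path.

Now we look at the saddle point itself. The path runs in one stage. The optimised structure has a C8-C5 distance of 2.33 Å at the transition state. The forecast of 2.20 Å for C8-C5 turned out 0.13 Å too short, which counts as a hit.

On the other side of the new ring, the calculation finds an N1-C9 distance of 2.42 Å. The forecast of 2.42 Å for N1-C9 turned out exactly right, which counts as a hit. For scale, we add a C8-C5 distance of 1.43 Å at the product end of the path and an N1-C9 distance of 1.38 Å to the board.

Bond orders come next, and we fix their terms as well: bond orders are Wiberg bond orders in the IAO basis and charges are IAO charges, at B3LYP-D3(BJ)/def2-SVP. At the saddle point the two new contacts stand with C8-C5 with a bond order of 0.23 at the transition state and N1-C9 with a bond order of 0.17. Beside them we write N4-N1 with a bond order of 1.55, C8-N4 with a bond order of 1.98 and C5-C9 with a bond order of 2.55.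

How far have the new bonds come? C8-C5 has covered 17% of the way to its product bond order, and N1-C9 has covered 14% of the way to its product bond order. C8-C5 and N1-C9 are about equally far along at the transition state. The two forming bonds have made 16% of their change in bond order on average at the transition state.

As for the look of the saddle point as a whole, the blind forecast that the transition state would be early holds: this is an early transition state.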